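What changes in this step, `n1c(nc(NC(=O)[C:8](=[CH2:2])C)cc1)Sc1c(C)nc(nc1C)N1CCN(CC1)C.C[C:3](C)C>>[CH2:2]([C:8](C)C(Nc1ccnc(n1)Sc1c(C)nc(N2CCN(CC2)C)nc1C)=O)[C:3](C)(C)C`?

Two bonds matter here. C2-C3 forms between the methylene carbon C2 of the substrate and the radical carbon C3 of the tert-butyl radical. C2-C8, drawn double in the substrate, becomes a single bond in the product. The step is an attack of a carbon radical on the methylene carbon of an alkene that bears a carbonyl group.

Now look at what sits on the reacting atoms. C2 bears two hydrogens. C8 bears a methyl group and the carbonyl group of the amide, whose nitrogen is joined to the pyrimidine ring. C3 bears three methyl groups. In the product the unpaired electron is drawn on C8, next to that carbonyl group.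

Several questions are open, and the drawings alone answer none of them. How close do C2 and C3 stand at the transition state? How far has C2-C8 stretched there? What is the barrier, and where does the step finish?

Take the distances. Between C2 and C3 the calculation finds a C2-C3 distance of 2.37 Å at the saddle and a C2-C3 distance of 1.56 Å at the path's end. For the pair C2 and C8 the optimised structures have C2-C8 measuring 1.33 Å at the reactant end of the path, a C2-C8 distance of 1.35 Å at the transition state and a C2-C8 distance of 1.49 Å at the product end.

Next come the energies. The origin of both energies and geometries is OrbMol v2, which is a neural network potential. Throughout, barriers count from the complex of both partners, in gas-phase electronic energy. For the addition of the tert-butyl radical, the calculation yields a barrier that comes to 6.4 kcal/mol. The step as a whole comes out with a reaction energy that comes to -22.5 kcal/mol from one end of the path to the other. Only one starting conformer and arrangement of the partners was followed. The potential was built to copy ωB97M-V in def2-TZVPD.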